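Start with what hangs on each reacting atom. In the nitrile sulfide `c1ccc([C:5]#[N+:9][S-:7])cc1` the phenyl group sits on C5, C5 is triply bonded to N9, and N9 carries the sulfur S7. The drawing puts the positive charge on N9 and the negative charge on S7. In the alkyne `COB(OC)[C:1]#[CH:6]` the boron with its two methoxy groups sits on C1, and C6 carries a single hydrogen.

Each path makes two new bonds, one to C5 and one to S7, so the choice is which alkyne carbon goes where. One option is the substituted carbon at sulfur path, `c1ccc([C:5]#[N+:9][S-:7])cc1.COB(OC)[C:1]#[CH:6]>>COB(OC)[c:1]1[s:7][n:9][c:5](-c2ccccc2)[cH:6]1`. Here C5-C6 forms and S7-C1 forms, and the boron lands on the ring carbon next to sulfur, in `COB(OC)c1cc(-c2ccccc2)ns1`. The other option is the substituted carbon at carbon path, `c1ccc([C:5]#[N+:9][S-:7])cc1.COB(OC)[C:1]#[CH:6]>>COB(OC)[c:1]1[c:5](-c2ccccc2)[n:9][s:7][cH:6]1`. Here C5-C1 forms and S7-C6 forms, and the boron lands on the ring carbon next to the phenyl-bearing C5, in `COB(OC)c1csnc1-c1ccccc1`. Both products are five-membered rings. For someone planning a synthesis, the whole difference is the position of the boron on that ring.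

The forecaster reasoned that the sulfur end of the nitrile sulfide would carry the largest lobe of its occupied frontier orbital. The forecaster reasoned that boron would pull density from the triple bond and leave the larger lobe of the empty alkyne orbital on the remote carbon C6. The forecaster expected that this match would join S7 to C6 and C5 to C1, and that the substituted carbon at carbon path would have the lower barrier. The other pairing would put sulfur on the carbon with the smaller lobe. The forecaster thought that the phenyl group next to the boronic ester would eat part of that preference. It guessed a size for the gap that should be left over.

Unless something else is named, an energy here is an electronic energy at ωB97M-V/def2-TZVP on geometries from B3LYP-D3(BJ)/def2-SVP in the gas phase and a barrier is counted from the separated molecules. On the sense of the closure, the blind forecast that the substituted carbon at carbon path would have the lower barrier holds: the barrier in electronic energy above the separated molecules at ωB97M-V/def2-TZVP//B3LYP-D3(BJ)/def2-SVP in the gas phase on the substituted carbon at sulfur path, 7.0 kcal/mol, is higher than that on the substituted carbon at carbon path, 5.7 kcal/mol. The blind forecast of 2.0 kcal/mol for the gap by which the substituted carbon at carbon path would lie below the other, both barriers taken in electronic energy above the separated molecules at ωB97M-V/def2-TZVP//B3LYP-D3(BJ)/def2-SVP in the gas phase, came out 0.7 kcal/mol too large, which counts as a hit.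

Now to the transition states themselves, one path at a time. Bond orders are Wiberg bond orders in the IAO basis, at B3LYP-D3(BJ)/def2-SVP. Take the substituted carbon at sulfur path: C5-C6 has covered 22% of the way to its product bond order at the transition state of the substituted carbon at sulfur path, and S7-C1 has covered 14% of the way to its product bond order. On average the two forming bonds stand at 18% of their change in bond order. The same structure has a synchronicity of 0.78 at the transition state of the substituted carbon at sulfur path.

The substituted carbon at carbon path makes the other pair of bonds: C5-C1 has covered 18% of the way to its product bond order at the transition state of the substituted carbon at carbon path, and S7-C6 has covered 25% of the way to its product bond order. On average the two forming bonds stand at 21% of their change in bond order. This structure has a synchronicity of 0.83 at the transition state of the substituted carbon at carbon path.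

Setting the two barriers against each other, the barrier in electronic energy above the separated molecules at ωB97M-V/def2-TZVP//B3LYP-D3(BJ)/def2-SVP in the gas phase of the substituted carbon at sulfur path lies 1.3 kcal/mol above that of the substituted carbon at carbon path. The substituted carbon at carbon path is favoured over the substituted carbon at sulfur path, of the paths computed.

What do the two transition states look like side by side? Taking the forming bonds of each path, the mean share of their change in bond order that the two forming bonds have made at the transition state of the substituted carbon at carbon path, 21%, and that at the transition state of the substituted carbon at sulfur path, 18%, are about the same. As for the position along the path, the transition state is early in both paths.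

Turning to the two boron-bearing rings, the reaction energy in electronic energy between the separate, relaxed molecules of the two sides at ωB97M-V/def2-TZVP//B3LYP-D3(BJ)/def2-SVP in the gas phase on the substituted carbon at carbon path, -82.8 kcal/mol, and that on the substituted carbon at sulfur path, -83.6 kcal/mol, are about the same. One more pair of barriers belongs beside these numbers: the barrier in electronic energy above the separated molecules at B3LYP-D3(BJ)/def2-SVP in the gas phase on the substituted carbon at carbon path, 1.9 kcal/mol, and that on the substituted carbon at sulfur path, 2.0 kcal/mol, are about the same.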